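Start with what the forecaster could see: the two structures, the bonds that change, the level and the medium. What could it not see? Any number from the calculation. You get the same view here: `C[C:6](C)=[S+:9][O-:5].O=C/[CH:2]=[CH:4]/C(F)(F)F>>C[C:6]1(C)[S:9][O:5][C@H:4](C(F)(F)F)[C@H:2]1C=O`.

As drawn, from left to right, this step is a 1,3-dipolar cycloaddition of a sulfine (a thiocarbonyl oxide) to an alkene.

Partner A is `C[C:6](C)=[S+:9][O-:5]`, which bears O5, C6 and S9, and partner B is `O=C/[CH:2]=[CH:4]/C(F)(F)F`, which bears C2 and C4. Read the drawing with me. Partner A has two methyl groups on C6, a double bond from C6 to S9, and O5 on S9, with a formal plus on sulfur and a formal minus on oxygen. Partner B has the aldehyde group on C2 and the trifluoromethyl group on C4, with a double bond between those two carbons. Two bonds form, C6-C2 and O5-C4, while C6-S9 and C2-C4 each drop to a single bond. The product is a ring of five atoms: C6, S9, O5, C4 and C2.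

What did the forecaster make of this? The forecaster reasoned that the two methyl groups push electron density toward C6, which would make it the nucleophilic end, but this is probably mistaken, as in a sulfine that end is normally the oxygen. It mistakenly reasoned that the aldehyde group makes C2 the electrophilic carbon, when that group in fact makes C4 the electrophilic one, and so it thought that the C6-C2 contact should lead the way. Having taken C6 for the nucleophilic end, the forecaster thought that O5 was the weaker nucleophile and that it should close more slowly onto C4. The forecaster expected a strongly asynchronous structure, with the carbon-carbon contact short and the oxygen-carbon contact still long. The forecaster reasoned that the sulfine was a reactive dipole and the alkene strongly activated, and it guessed a barrier from that. The forecaster concluded that one bond would be largely made and the other only beginning, and it judged that the transition state should be central.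

Now go to the optimised saddle point. What is the first contact? The optimised structure has a C6-C2 distance of 2.42 Å at the transition state. The forecast of 2.22 Å for C6-C2 is 0.20 Å shorter than the calculated value. And the other contact? The same structure has an O5-C4 distance of 1.90 Å. The forecast of 2.50 Å for O5-C4 is 0.60 Å longer than the calculated value. For scale, the closed ring carries a C6-C2 distance of 1.56 Å at the product end of the path and an O5-C4 distance of 1.42 Å.

How far have the bonds come? By bond order is meant the Wiberg bond order in the IAO basis, by charge the IAO charge, at B3LYP-D3(BJ)/def2-SVP. The two new bonds show a bond order of 0.28 for C6-C2 at the transition state and a bond order of 0.46 for O5-C4. The three remaining bonds on the list show a bond order of 1.31 for C6-S9, a bond order of 1.37 for C2-C4 and a bond order of 1.07 for S9-O5. C6-C2 stands at 30% of its change in bond order, and O5-C4 stands at 47% of its change in bond order. The blind forecast that C6-C2 would lead does not hold: O5-C4 is further along. On average the two forming bonds stand at 38% of their change in bond order. The blind forecast that the transition state would be central does not hold: this is an early transition state. Does the path stop anywhere on the way? Along the path the bonds change in one stage.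

Which frontier orbitals face each other? Partner A brings the HOMO of partner A at -6.4 eV at B3LYP-D3(BJ)/def2-SVP, and partner B brings the LUMO of partner B at -2.7 eV at B3LYP-D3(BJ)/def2-SVP. The gap from the HOMO of partner B to the LUMO of partner A at B3LYP-D3(BJ)/def2-SVP, 5.9 eV, is larger than the gap from the HOMO of partner A to the LUMO of partner B at B3LYP-D3(BJ)/def2-SVP, 3.7 eV. Where does the charge go? Partner A has given up 0.12 e of charge at the transition state, and partner B has taken up 0.12 e of charge at the transition state.

Now you can turn to energies. Energies are given in electronic energy at B3LYP-D3(BJ)/def2-TZVP//B3LYP-D3(BJ)/def2-SVP in the gas phase, unless something else is named, and a barrier is counted from the separated molecules. For the step as a whole, the calculation gives a -18.2 kcal/mol reaction energy in electronic energy between the separate, relaxed molecules of the two sides at B3LYP-D3(BJ)/def2-TZVP//B3LYP-D3(BJ)/def2-SVP in the gas phase. What does it cost to bring the partners into the saddle-point geometry, and what comes back? The 18.6 kcal/mol of electronic energy to distort partner A, the 12.7 kcal/mol of electronic energy to distort partner B and the electronic interaction energy of -25.3 kcal/mol between them add up to the barrier of 6.0 kcal/mol in electronic energy above the separated molecules at B3LYP-D3(BJ)/def2-SVP in the gas phase. What do the other methods give? On the geometries optimised at B3LYP-D3(BJ)/def2-SVP, the saddle point's and those of the minima on both sides, the barrier in electronic energy above the separated molecules in the gas phase comes to 6.0 kcal/mol at B3LYP-D3(BJ)/def2-SVP, 17.3 kcal/mol at B3LYP/6-31G(d), 9.8 kcal/mol at M06-2X/6-311+G(d,p), 11.0 kcal/mol at ωB97X-D/def2-SVP and 17.3 kcal/mol at B3LYP-D3(BJ)/def2-TZVP. The blind forecast of 14.0 kcal/mol for the barrier in electronic energy above the separated molecules at B3LYP-D3(BJ)/def2-TZVP//B3LYP-D3(BJ)/def2-SVP in the gas phase lies 3.3 kcal/mol under the calculated value. On the same geometries the more reliable ωB97M-V/def2-TZVP gives this step a barrier of 17.9 kcal/mol and a reaction energy of -30.2 kcal/mol.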